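`Cl[C:8]#[N+:1][N-:5]c1ccccc1.CO[CH:7]=[CH2:3]`

Two new bonds have to be made, C8-C7 and N5-C3, and the drawing shows where they go: `Cl[C:8]#[N+:1][N-:5]c1ccccc1.CO[CH:7]=[CH2:3]>>CO[C@H:7]1[C:8](Cl)=[N:1][N:5](c2ccccc2)[CH2:3]1`. As drawn, from left to right, this step is a 1,3-dipolar cycloaddition of a nitrile imine to an alkene. No atom leaves in this step: everything in the two starting molecules ends up in the one product, and what gives way is multiple bonding. The nitrile imine, `Cl[C:8]#[N+:1][N-:5]c1ccccc1`, is a chain of three atoms, C8, N1 and N5, with C8 and N5 at its two ends. C8 carries a chlorine and N5 a phenyl group. As drawn, N1 has a formal plus charge and N5 a formal minus charge. The alkene, `[CH2:3]=[CH:7]OC`, is methyl vinyl ether: C7 is the carbon with the methoxy group and C3 is the methylene end. The chlorine-bearing carbon meets the methoxy-bearing carbon, and the phenyl-bearing nitrogen meets the methylene end. C8-N1 drops from a triple to a double bond, and C7-C3 drops to a single bond. The product, `CO[C@@H:7]1[CH2:3][N:5](c2ccccc2)[N:1]=[C:8]1Cl`, is one neutral molecule with a ring of five atoms: C7, C8, N1, N5 and C3. The formal charges on N1 and N5 are gone from the drawing. C7 is now a stereocentre, drawn as one mirror form. Both reaction energies are taken between the separate, relaxed molecules of the two sides, the reactant side's energy being taken off the product side's; the level is B3LYP-D3(BJ)/def2-SVP in the gas phase, for geometries and harmonic frequencies too; throughout this class two molecules become one. For this step the calculation gives a reaction energy of -65.3 kcal/mol in electronic energy and of -60.9 kcal/mol with zero-point energy: its correction is +4.4 kcal/mol. The correction is a change in zero-point energy, the energy that every vibration keeps even at absolute zero: one molecule made from two has more vibrations than the two had together. Class aside, over 22,029 computed steps in which two molecules become one, none larger than 28 non-hydrogen atoms, the median correction is +4.5 kcal/mol, four in five from +3.4 kcal/mol to +5.6 kcal/mol; where no class is known, add 4.5 kcal/mol to the electronic reaction energy and keep a margin of 1.1 kcal/mol. That margin comes from the classes counted, most of them cycloadditions, and holds less often outside them. Within the class, over 324 counted steps, the correction has its median at +5.7 kcal/mol; +4.5 kcal/mol to +6.3 kcal/mol holds four of five; this step's own correction lies under that range. On a further step of the class the estimate of the reaction energy with zero-point energy is its electronic reaction energy plus 5.7 kcal/mol, give or take 1.2 kcal/mol (how far that range reaches from its median); what the margin covers is the correction's spread, not the error of a reaction energy. For this step the count of molecules alone leads to -60.8 kcal/mol, the calculation to -60.9 kcal/mol: a gap of 0.1 kcal/mol, inside the count's margin of 1.1 kcal/mol. The class's rule, worked likewise: -65.3 kcal/mol plus 5.7 kcal/mol gives -59.6 kcal/mol, 1.3 kcal/mol from the computed -60.9 kcal/mol, outside the class's margin of 1.2 kcal/mol; on this step the rule by the count of molecules is the closer of the two.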